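Let us start at the reactant end, with both partners still intact on the board. One is `FC(F)(F)[C:8]#[N+:2][O-:4]`: a trifluoromethyl group on C8, then C8, N2 and O4 in a row, with a formal positive charge on N2 and a formal negative charge on O4. The other is `C[C:1]1=[CH:3]CCCC1=O`: a six-membered ring in which C1 carries a methyl group and sits next to the ketone carbon, and C3 is its doubly bonded neighbour, bearing one hydrogen. The product we are heading for is `C[C@@:1]12C(=O)CCC[C@@H:3]1[C:8](C(F)(F)F)=[N:2][O:4]2`.

We read the changes off the drawings. C8-C3 forms. O4-C1 forms. C8-N2 drops to a double bond, and C3-C1 drops to a single bond. The reacting atoms C8, N2, O4, C1 and C3 close a ring of five atoms, fused onto the ring we already had.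

That leaves us with things the drawings cannot tell us. How high is the climb? Where on the path does the transition state lie? Do the two new bonds close side by side, or one after the other?

We need our conventions on the board now. For the energies, what follows is electronic energy at B3LYP-D3(BJ)/def2-SVP in the gas phase wherever nothing else is named, with each barrier counted from the complex of the two partners. For the bonds, by bond order is meant the Wiberg bond order in the IAO basis.

We begin with the top of the path. As for its place, the transition state lies at 25% of the stretch of the path in which the bonds change. The height of the climb comes out as a 12.1 kcal/mol barrier in electronic energy above the complex of the two partners at B3LYP-D3(BJ)/def2-SVP in the gas phase. On the same geometries, the second method yields a 15.0 kcal/mol barrier in electronic energy above the complex of the two partners at ωB97M-V/def2-TZVP//B3LYP-D3(BJ)/def2-SVP in the gas phase.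

Now we walk on past the top and keep an eye on the two contacts, the carbon end of the three-atom partner against C3 and its oxygen end against C1. In the computed path, at 49% of the stretch of the path in which the bonds change the electronic energy at B3LYP-D3(BJ)/def2-SVP in the gas phase is 2.9 kcal/mol above the complex of the two partners, with C8-C3 at 1.81 Å (bond order 0.72), O4-C1 at 2.35 Å (0.35).

That brings us to the question of sequence. Here the calculation is plain: along the path O4-C1 lags behind C8-C3. We can pin each bond to its own mark on the path. On the carbon side, C8-C3 reaches half of its change at 36% of the stretch of the path in which the bonds change. On the oxygen side, O4-C1 reaches half of its change at 61% of that stretch.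

What remains is the product end of the stretch. The thing to look at there is the oxygen contact to the carbon that carries the methyl group, next to the carbon contact on the other side of the new ring. How far has each of them come there, and where does the energy stand? Close to the end, at 96% of the stretch of the path in which the bonds change the electronic energy at B3LYP-D3(BJ)/def2-SVP in the gas phase is 29.2 kcal/mol below the complex of the two partners, with C8-C3 at 1.53 Å (bond order 0.96), O4-C1 at 1.67 Å (0.77).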